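`F[C:7]([CH:3]=[C:1]=[O:8])=[O:4].C1C[C:10](=[O:6])C1`

Fluorine sits on C7, the acid fluoride carbon of `F[C:7]([CH:3]=[C:1]=[O:8])=[O:4]`, and O4 is double-bonded to that same carbon. Next along is C3, carrying one hydrogen, then the ketene carbon C1 with its oxygen O8. In `C1C[C:10](=[O:6])C1`, cyclobutanone, the carbonyl carbon C10 and its oxygen O6 stand on a four-membered ring, with a methylene on either side of C10. The step as drawn: `F[C:7]([CH:3]=[C:1]=[O:8])=[O:4].C1C[C:10](=[O:6])C1>>F[C:7]1=[CH:3][C:1](=[O:8])[O:6][C:10]2(CCC2)[O:4]1`. As drawn, from left to right, this step is a [4+2] cycloaddition of an alpha-oxoketene with a carbonyl compound to a 1,3-dioxin-4-one. The product is `F[C:7]1=[CH:3][C:1](=[O:8])[O:6][C:10]2(CCC2)[O:4]1`, with a six-membered ring of C7, C3, C1, O6, C10 and O4. Two bonds are new on the product side: O4-C10, from the acid fluoride oxygen to the ketone carbon, and C1-O6, from the ketene carbon to the ketone oxygen. No bond is gone altogether, and neither molecule loses an atom. C10-O6 drops to a single bond. O4-C7 drops to a single bond. C3-C1 drops to a single bond. C7-C3 rises to a double bond. In the product, C7 bears fluorine as a ring carbon, bonded to O4. C10 carries two ring oxygens and two methylenes, and is the spiro atom shared by the new ring and the four-membered ring. Both levels are run on one set of geometries, from B3LYP-D3(BJ)/def2-SVP; all energies are electronic energies in the gas phase; reaction energies are differences between the separate, relaxed molecules of the two sides. This step's reaction energy is -17.3 kcal/mol at B3LYP-D3(BJ)/def2-SVP and -9.8 kcal/mol at B3LYP-D3(BJ)/def2-TZVP: a shift of +7.5 kcal/mol. For this class (473 counted steps), the same change of level shifts the reaction energy by +7.6 kcal/mol in the median, by +6.4 kcal/mol to +9.2 kcal/mol in eight of ten; this step, one of those counted, lies inside that span. For a further step in this class, the reaction energy at B3LYP-D3(BJ)/def2-TZVP is estimated as the one at B3LYP-D3(BJ)/def2-SVP plus 7.6 kcal/mol, usually to within 1.6 kcal/mol, as far as that span reaches from the median; that margin is on the change of level alone. For this step the rule yields -17.3 kcal/mol plus 7.6 kcal/mol, that is -9.7 kcal/mol, against -9.8 kcal/mol at B3LYP-D3(BJ)/def2-TZVP; 0.1 kcal/mol apart, inside the margin.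

How often such an estimate holds was counted on some computed cases of the class; for further cases it may hold less often.

On the same geometries the more reliable ωB97M-V/def2-TZVP gives this step a reaction energy of -16.6 kcal/mol.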